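`O=C1CC[N+:9](=[CH2:2])[N-:1]1.N#CC[N:6]=[CH2:7]`

Two bonds have to be made in this step, C2-N6 and N1-C7, and no bond is drawn as broken outright: the reaction reads `O=C1CC[N+:9](=[CH2:2])[N-:1]1.N#CC[N:6]=[CH2:7]>>N#CC[N:6]1[CH2:2][N:9]2CCC(=O)[N:1]2[CH2:7]1`.

As drawn, from left to right, this step is a 1,3-dipolar cycloaddition of an azomethine imine to an imine.

Take the dipole to begin with. In `[CH2:2]=[N+:9]1CCC(=O)[N-:1]1` a five-membered ring holds a carbonyl group and two adjacent nitrogen atoms. The nitrogen bonded to the carbonyl carbon is N1, which bears the minus sign of the drawing. Its neighbour N9 bears the plus sign and is joined by a double bond to the methylene carbon C2. The partner `[CH2:7]=[N:6]CC#N` is an imine whose nitrogen, N6, carries the cyanomethyl group and is joined by a double bond to the methylene carbon C7. C2 is to be joined to N6 and N1 to C7. The product `N#CC[N:6]1[CH2:2][N:9]2CCC(=O)[N:1]2[CH2:7]1` holds two five-membered rings that share a nitrogen-nitrogen bond. The new ring runs from N6 through C2, N9, N1 and C7 and back to N6. In that ring C2-N9 drops to a single bond, and N6-C7 drops to a single bond. The path treated here runs through the exo transition state.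

The drawing leaves open how high the path goes, where on it the transition state lies, and how the two new bonds share the work. From here on the account turns to the calculation: the level is B3LYP-D3(BJ)/def2-SVP in the gas phase and the energies are given in electronic energy, unless something else is named; a barrier is counted from the complex of the two partners, and the bond orders are of Wiberg's kind, in the IAO basis.

The atoms to watch are the pairs C2 with N6 and N1 with C7. In the calculation, at 1% of the stretch of the path in which the bonds change the electronic energy at B3LYP-D3(BJ)/def2-SVP in the gas phase is 7.6 kcal/mol above the complex of the two partners, with C2-N6 at 2.88 Å (bond order 0.04), N1-C7 at 2.61 Å (0.06).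

Do C2-N6 and N1-C7 change one after the other, or together? Along the path N1-C7 and C2-N6 change together. The path runs in one stage.

How high is the barrier for joining the two partners? The calculation finds a barrier in electronic energy above the complex of the two partners at B3LYP-D3(BJ)/def2-SVP in the gas phase that comes to 19.0 kcal/mol. Beside it stands a barrier in electronic energy above the complex of the two partners at ωB97M-V/def2-TZVP//B3LYP-D3(BJ)/def2-SVP in the gas phase that comes to 20.2 kcal/mol.

Where on the way does the transition state lie? The transition state lies at 59% of the stretch of the path in which the bonds change. How far have the bond changes come by then? Judged by how far the bond changes have come at the transition state, 44% on average (under 40% early, over 60% late), the transition state is central; the per cent of the stretch says where it lies on the way, which is another measure. Which of the two new bonds, C2-N6 or N1-C7, has come further at that point? N1-C7 and C2-N6 are about equally far along at the transition state. For the atoms C2, N6, N1 and C7, at 59% of the stretch of the path in which the bonds change the electronic energy at B3LYP-D3(BJ)/def2-SVP in the gas phase is 19.0 kcal/mol above the complex of the two partners, with C2-N6 at 2.04 Å (bond order 0.43), N1-C7 at 2.04 Å (0.43).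

At 59% of that stretch the path is not yet at its end: the energy there lies 38.0 kcal/mol above the minimum at the product end of the path. The calculation gives a reaction energy in electronic energy between the minima at the two ends of the path at B3LYP-D3(BJ)/def2-SVP in the gas phase that comes to -19.0 kcal/mol.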